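Two bonds have to be made in `[CH2:6]=[N+:8]=[N-:9].C[C:1]1=[CH:3]C(=O)OC1=O>>C[C@:1]12C(=O)OC(=O)[C@H:3]1[N:9]=[N:8][CH2:6]2`: C6-C1 forms between the methylene carbon of diazomethane and the ring carbon that carries the methyl group, and N9-C3 forms between the terminal nitrogen and the other carbon of the ring double bond. As these two close, C6-N8 drops to a single bond and C1-C3 drops to a single bond. Diazomethane is a chain of three atoms: C6 carries two hydrogens, the central N8 has a positive formal charge, and the terminal N9 has a negative one. Its partner is methylmaleic anhydride, a five-membered ring of four carbons and one oxygen. On that ring, C1 bears the methyl group and C3 bears a hydrogen, and each of the two is joined to a carbonyl carbon; the ring oxygen links the two carbonyl carbons. The product has a new five-membered ring made of C1, C3, N9, N8 and C6, in which C1 now bears C6 as well as its methyl group and C3 bears N9 as well as its hydrogen.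

A card (the numbers of one class's reactions, counted together) of this reaction's class rests on 39 reactions that we have computed ourselves; each is, as drawn, a 1,3-dipolar cycloaddition of a diazo compound to an alkene; these reactions all pair a diazo compound with an (E)-1,2-disubstituted alkene, a (Z)-1,2-disubstituted or trisubstituted alkene, a cyclopropene, or a doubly activated cyclic alkene; they have 9 to 12 non-hydrogen atoms in all. The setting: electronic energy, ωB97M-V/def2-TZVP//B3LYP-D3(BJ)/def2-SVP, the gas phase; a barrier is measured from the separated molecules. With 10.6 kcal/mol as their median, eight of ten of the card's barriers fall between 6.7 kcal/mol and 15.2 kcal/mol. Estimating each member by the median of all the others gives a mean absolute error of 2.9 kcal/mol, and 38% of the members come out within two kcal/mol. For this reaction, left out of the count, the card says 10.5 kcal/mol. The calculation on this reaction itself puts the barrier at 11.2 kcal/mol. The range of eight in ten of the card's barriers has this one inside it. At 0.7 kcal/mol too low, the estimate's miss is smaller than the card's mean error of 2.9 kcal/mol. At the saddle point, for C6-C1 the card's middle eight tenths run from 2.13 Å to 2.32 Å, the card's estimate is 2.23 Å, the calculated length 2.13 Å; for N9-C3 the card's middle eight tenths run from 2.16 Å to 2.43 Å, the card's estimate is 2.30 Å, the calculated length 2.34 Å.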